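Bonds to make and break, read off `C[C:3](Cl)=[C:4]=O.CC(C)[CH:2]=[C:6]=O>>CC(C)[C@H:2]1[C:4](=O)[C@@:3](C)(Cl)[C:6]1=O`: C3-C6 and C4-C2 form, while C3-C4 and C2-C6 each drop to a single bond. As drawn, from left to right, this step is a [2+2] cycloaddition of two ketenes to a cyclobutane-1,3-dione.

On the left stands `C[C:3](Cl)=[C:4]=O`, a ketene: C4 carries the oxygen and is doubly bonded to C3, and C3 bears a methyl group and a chlorine. Beside it stands `CC(C)[CH:2]=[C:6]=O`, the second ketene: C6 carries the oxygen and is doubly bonded to C2, and C2 bears an isopropyl group and a hydrogen. Each new bond joins the oxygen-bearing carbon of one ketene to the substituted end of the other. As drawn, no two atoms bonded on the left end up unbonded on the right. The right side is one molecule, `CC(C)[C@H:2]1[C:4](=O)[C@@:3](C)(Cl)[C:6]1=O`, with a four-membered carbon ring. Around it the atoms run C2, C4, C3, C6. C4 and C6 are ketone carbons, opposite each other in the ring. C3 now has four neighbours: the methyl carbon, the chlorine, C4 and C6. C2 has the isopropyl group, its hydrogen, C4 and C6. Both are drawn as stereocentres with a defined configuration.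

A reaction energy is the difference between the separate, relaxed molecules of the two sides; all energies are electronic energies in the gas phase; the geometries come from B3LYP-D3(BJ)/def2-SVP and stay the same at both levels. This step's reaction energy is -36.1 kcal/mol at B3LYP-D3(BJ)/def2-SVP and -28.2 kcal/mol at B3LYP-D3(BJ)/def2-TZVP; the shift is +7.9 kcal/mol. Among the 52 steps counted for this class, the median shift is +6.9 kcal/mol and eight of ten fall between +6.0 kcal/mol and +8.0 kcal/mol; among those counted, this step lies inside that span. Given a further step of the class, the reaction energy at B3LYP-D3(BJ)/def2-TZVP is estimated as the one at B3LYP-D3(BJ)/def2-SVP plus 6.9 kcal/mol, give or take 1.1 kcal/mol, that span's farthest reach from its median; what the margin covers is the shift's spread among the counted steps, not the error of either level. Applied to this step, the rule turns -36.1 kcal/mol into -29.2 kcal/mol (plus 6.9 kcal/mol), where B3LYP-D3(BJ)/def2-TZVP gives -28.2 kcal/mol, a gap of 1.0 kcal/mol, inside the margin. B3LYP-D3(BJ)/def2-TZVP puts this step's reaction energy too high: on the same geometries ωB97M-V/def2-TZVP gives -34.8 kcal/mol.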